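`O=[N+]([O-])c1cccc([C:9]([CH:4]=[C:1]=[O:7])=[O:6])c1.C[C:5]#[C:10]C`

The ketene carbon C1 has C4 beside it, C4 carries one hydrogen and the aryl ketone, and each carbon of the alkyne carries a methyl group: `O=[N+]([O-])c1cccc([C:9]([CH:4]=[C:1]=[O:7])=[O:6])c1.C[C:5]#[C:10]C>>C[c:5]1[o:6][c:9](-c2cccc([N+](=O)[O-])c2)[cH:4][c:1](=[O:7])[c:10]1C`. As drawn, from left to right, this step is a [4+2] cycloaddition of an alpha-oxoketene with an alkyne to a 4H-pyran-4-one.

In `[O:7]=[C:1]=[CH:4][C:9](=[O:6])c1cccc([N+](=O)[O-])c1` the chain runs from the aryl ring through the ketone carbon C9, which holds the carbonyl oxygen O6, to C4, and on to the ketene carbon C1, which holds O7. C4 is joined to C9 by a single bond and to C1 by a double bond, and C1 is doubly bonded to O7 as well. The aryl ring on C9 is a benzene ring with a nitro group in the meta position, and none of its bonds change. The other partner, `C[C:5]#[C:10]C`, is a symmetrical alkyne: C5 and C10 are joined by a triple bond, and each bears one methyl group.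

Two bonds form: O6-C5 joins the ketone oxygen to one alkyne carbon, and C1-C10 joins the ketene carbon to the other. Along the chain between these two new bonds, O6-C9 drops to a single bond, C9-C4 rises to a double bond, and C4-C1 drops to a single bond. The triple bond C5-C10 becomes a double bond. What is new in the product `C[c:5]1[o:6][c:9](-c2cccc([N+](=O)[O-])c2)[cH:4][c:1](=[O:7])[c:10]1C` is its six-membered ring with O6 as the ring oxygen: the two methyl groups sit on the neighbouring ring carbons C5 and C10, and C1 is now a ring carbonyl carbon bearing O7, across the ring from O6.

On geometries from B3LYP-D3(BJ)/def2-SVP throughout: electronic energies in the gas phase, with barriers from the separated molecules. At B3LYP/def2-SVP this step's barrier is 19.6 kcal/mol, at B3LYP-D3(BJ)/def2-SVP 12.7 kcal/mol: a move by -6.9 kcal/mol. Among the 47 steps of its class computed alike the median move is -5.9 kcal/mol; between -7.9 kcal/mol and -5.5 kcal/mol lie eight of ten: this step lies inside that span. In eight of ten or more of these steps the class's median, added to the barrier at B3LYP/def2-SVP, gave the barrier at B3LYP-D3(BJ)/def2-SVP to within 2.0 kcal/mol: on a next step of the class computed alike allow for that much. For this step too the sum came within the allowance: 13.7 kcal/mol, 1.0 kcal/mol from its barrier at B3LYP-D3(BJ)/def2-SVP. With the geometries unchanged, a better level, ωB97M-V/def2-TZVP, gives this step a barrier of 20.3 kcal/mol.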